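`C=CC[N+:8](=[CH2:1])[O-:4].C1CC1[CH:5]=[CH2:6]`

An allyl group sits on the nitrogen N8 of the nitrone, and a cyclopropyl ring sits on C5 of the alkene, in the reaction `C=CC[N+:8](=[CH2:1])[O-:4].C1CC1[CH:5]=[CH2:6]>>C=CC[N:8]1[CH2:1][CH2:6][C@H:5](C2CC2)[O:4]1`. As drawn, from left to right, this step is a 1,3-dipolar cycloaddition of a nitrone to an alkene. On the left, the nitrone `C=CC[N+:8](=[CH2:1])[O-:4]` is an open-chain molecule: N8 carries a formal positive charge and three substituents, namely the allyl group, the oxygen O4 with a formal negative charge, and the methylene carbon C1, joined to N8 by a double bond. The alkene `[CH2:6]=[CH:5]C1CC1` is vinylcyclopropane: its double bond joins C5, which bears one hydrogen and the cyclopropyl ring, to the methylene end C6. On the right stands one neutral molecule, `C=CC[N:8]1[CH2:1][CH2:6][C@H:5](C2CC2)[O:4]1`, with a saturated five-membered ring that runs from N8 through C1, C6, C5 and O4 back to N8. Two bonds are new, C1-C6 and O4-C5, each joining one molecule of the left side to the other. Of the drawn bonds, C1-N8 drops to a single bond, and C6-C5 drops to a single bond; none breaks. In the product, N8 and O4 carry no formal charge, and C5 is a stereocentre, drawn as one configuration. One set of geometries, optimised at B3LYP-D3(BJ)/def2-SVP, serves both levels; electronic energies in the gas phase are used throughout; a reaction energy is the difference between the separate, relaxed molecules of the two sides. From B3LYP-D3(BJ)/def2-SVP to B3LYP-D3(BJ)/def2-TZVP this step's reaction energy goes from -32.2 kcal/mol to -25.5 kcal/mol: a shift of +6.7 kcal/mol. Within the class, over 482 counted steps, the median shift is +7.3 kcal/mol, with eight of ten between +6.2 kcal/mol and +8.4 kcal/mol; among those counted, this step lies inside that span. With a further step of this class in hand, add 7.3 kcal/mol to its reaction energy at B3LYP-D3(BJ)/def2-SVP to estimate the one at B3LYP-D3(BJ)/def2-TZVP, allowing 1.1 kcal/mol, as far as that span reaches from the median; that margin is on the change of level alone. This step by the rule: -32.2 kcal/mol plus 7.3 kcal/mol comes to -24.9 kcal/mol; the value computed at B3LYP-D3(BJ)/def2-TZVP is -25.5 kcal/mol; the two values lie 0.6 kcal/mol apart, inside the margin. On the same geometries the more reliable ωB97M-V/def2-TZVP gives this step a reaction energy of -36.3 kcal/mol.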